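Question: how high is the barrier for the addition of `C[CH:1]=[N+:8]=[N-:6]` to `CC(=O)[C:3]1=[CH:4]C(=O)C=CC1=O`, how long are the two new bonds at the transition state, and where on the path does that transition state lie?

The forecaster could see the two drawn molecules, the product `CC(=O)[C@@:3]12[N:6]=[N:8][C@@H:1](C)[C@@H:4]1C(=O)C=CC2=O`, the list of bonds that change, and the method to be used. It could see no energy, no length, no bond order and no charge from the calculation. In what follows, partner A is `C[CH:1]=[N+:8]=[N-:6]`, which bears C1, N6 and N8, and partner B is `CC(=O)[C:3]1=[CH:4]C(=O)C=CC1=O`, which bears C3 and C4. As drawn, C1 carries a methyl group and a hydrogen atom, and N6 is the terminal nitrogen atom with the formal negative charge. C3 and C4 share a double bond inside a six-membered ring that holds two carbonyl groups, and C3 bears an acetyl group in addition. The new bonds are C1-C4 and N6-C3, and they close a five-membered ring that is fused to the six-membered one in the product.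

The forecaster reasoned that three carbonyl groups pull electron density out of the double bond of the ring. It reasoned that C1 is the electron-rich end of the other molecule and that the methyl group raises its donor level. The filled orbital of the one and the empty orbital of the other should then pair well, and the barrier was expected to be low for a cycloaddition. The forecaster thought that the extra conjugation and the load of groups on C3 would temper this somewhat. For the lengths, the forecaster argued that C1 would reach for C4 as the more open and more electrophilic carbon atom. The nitrogen end was expected to trail, so that N6-C3 should be the longer of the two contacts. A low barrier and a strong release of energy should, the forecaster concluded, put the transition state early.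

Now the geometry. At the saddle point the reacting atoms form a ring of five atoms, with a carbonyl group s-cis to the reacting double bond beside it, and the optimised structure has C1-C4 measuring 2.10 Å at the transition state. On this carbon-carbon contact, the forecast of 2.25 Å for C1-C4 came out 0.15 Å too long, which counts as a hit. The other contact appears with N6-C3 measuring 2.50 Å. The forecast of 2.60 Å for N6-C3 came out 0.10 Å too long, which counts as a hit. At the far end of the path the calculation finds C1-C4 measuring 1.54 Å at the product end of the path and N6-C3 measuring 1.53 Å. The saddle point carries a single imaginary frequency of 333i cm-1, and in that motion C1-C4 makes up 77% of the stretching of the two forming bonds in the imaginary mode.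

The energy comes next, and its convention must be stated: barriers are counted from the separated molecules; unless something else is named they are given in electronic energy, in the gas phase, at ωB97M-V/def2-TZVP//B3LYP-D3(BJ)/def2-SVP. The geometry level itself yields a barrier in electronic energy above the separated molecules at B3LYP-D3(BJ)/def2-SVP in the gas phase that comes to -7.7 kcal/mol. Its parts are available as well: the 13.2 kcal/mol of electronic energy to distort partner A, the 7.9 kcal/mol of electronic energy to distort partner B and the electronic interaction energy of -28.8 kcal/mol between them add up to the barrier of -7.7 kcal/mol in electronic energy above the separated molecules at B3LYP-D3(BJ)/def2-SVP in the gas phase. The frontier orbitals of the two molecules can be set beside this: the gap from the HOMO of partner A to the LUMO of partner B at B3LYP-D3(BJ)/def2-SVP, 1.7 eV, is smaller than the gap from the HOMO of partner B to the LUMO of partner A at B3LYP-D3(BJ)/def2-SVP, 6.2 eV. With the refined energies the saddle point has a barrier in electronic energy above the separated molecules at ωB97M-V/def2-TZVP//B3LYP-D3(BJ)/def2-SVP in the gas phase that comes to -4.5 kcal/mol. For this quantity, the blind forecast of 10.0 kcal/mol for the barrier in electronic energy above the separated molecules at ωB97M-V/def2-TZVP//B3LYP-D3(BJ)/def2-SVP in the gas phase came out 14.5 kcal/mol too high. The whole step ends with a reaction energy in electronic energy between the separate, relaxed molecules of the two sides at ωB97M-V/def2-TZVP//B3LYP-D3(BJ)/def2-SVP in the gas phase that comes to -37.8 kcal/mol.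

What remains is the place of the transition state on the path. One definition is needed here: by bond order is meant the Wiberg bond order in the IAO basis, by charge the IAO charge, at B3LYP-D3(BJ)/def2-SVP. Bond by bond, C1-C4 has made 40% of its change in bond order at the transition state, and N6-C3 has made 16% of its change in bond order. As a mean value, on average the two forming bonds stand at 28% of their change in bond order. The shift of charge between the molecules is also on hand: partner A has given up 0.33 e of charge at the transition state. As to the position, the blind forecast that the transition state would be early holds: this is an early transition state.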